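Which bonds have to be made and broken in `COC(=O)c1ccc([C:2]([C:3](C)=[CH2:1])=[N+:8]=[N-:5])cc1>>COC(=O)c1ccc([C:2]2=[C:3](C)[CH2:1][N:5]=[N:8]2)cc1`, and what barrier does the step have?

Start with C1-N5: that is the bond to be made, and it joins the terminal nitrogen of the diazo group to the methylene end of the alkene. C1-C3 drops to a single bond, and C3-C2 rises to a double bond. As drawn, from left to right, this step is a 1,5-electrocyclisation of a vinyldiazo compound to a 3H-pyrazole.

On the left, C2 is the diazo carbon. It carries N8, the central nitrogen with the formal positive charge, and N8 carries N5, the terminal nitrogen with the formal negative charge. C2 also bears a benzene ring, and that ring has a methyl ester group para to C2. Its other neighbour is C3, which bears a methyl group and is doubly bonded to C1, a methylene end. The five atoms C1, C3, C2, N8 and N5 make an open chain with C1 and N5 as its two ends. No pair of atoms bonded on the left comes apart on the right. C1-N5 closes a five-membered ring of these atoms, and both formal charges are gone. In the ring, C1 is a methylene carbon bearing N5 and C3, and N8 is singly bonded to C2.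

The geometries come from B3LYP-D3(BJ)/def2-SVP; the barriers, electronic energies in the gas phase, count from the reactant at its lowest located minimum. From B3LYP/def2-SVP to B3LYP-D3(BJ)/def2-SVP this step's barrier goes from 24.2 kcal/mol to 24.0 kcal/mol: by -0.2 kcal/mol. That move has a median of -0.3 kcal/mol in its class (65 steps computed alike) and runs from -0.7 kcal/mol to -0.1 kcal/mol in eight of ten: this step lies inside that span. The class's median move is small, -0.3 kcal/mol, so it is the allowance that counts; what carries over to a next step computed alike is the barrier at B3LYP/def2-SVP plus the class's median, with an allowance of 0.4 kcal/mol, as an estimate of the barrier at B3LYP-D3(BJ)/def2-SVP: of the steps counted, eight of ten or more bear that out. If nothing is added, this step's barrier at B3LYP/def2-SVP is 0.2 kcal/mol off the one at B3LYP-D3(BJ)/def2-SVP; once the median is added the distance is 0.1 kcal/mol (the sum: 23.9 kcal/mol): within the allowance. The 65 steps counted do not include this step.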